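Reaction `C[C:9](=O)[N:2](O)[CH:1]=O>>C[CH:9]=O.O=[C:1]=[N:2]O` calls for C9-H1 to be made and for C1-H1 and N2-C9 to be broken. In this step a carbon-hydrogen bond forms, a carbon-hydrogen bond breaks, a carbon-nitrogen bond breaks and a carbon-nitrogen single bond becomes a double bond; the steps of its class, steps that start from one molecule, taken from two public data sets and computed anew, all share this pattern of bonds between the same elements. Of a structure only the changing bonds, and which of them have an atom in common, decide on membership; 10 non-hydrogen atoms is the largest member's size. The reactant is one open-chain molecule built around N2, a nitrogen with three substituents: a hydroxyl group, a formyl group attached through C1 and an acetyl group attached through C9. C1 bears H1 and a doubly bonded oxygen besides N2. C9 bears a methyl group and a doubly bonded oxygen besides N2. The two carbons stand on the same nitrogen, so C1 and C9 are separated by N2 alone, and H1 lies two bonds from N2 and three bonds from C9. At the saddle point C1, N2, C9 and H1 form a ring of four atoms. N2-C1 rises to a double bond. The products are two molecules, acetaldehyde and hydroxyl isocyanate. In acetaldehyde the new bond is C9-H1, and C9 now bears the methyl group, the oxygen and the former H1. In the isocyanate C1 now carries double bonds to oxygen and to N2, and N2 bears the hydroxyl group and C1. The two barriers are taken from the minimum at the reactant end of the path; one level serves throughout, B3LYP-D3(BJ)/def2-SVP in the gas phase, for geometries and harmonic frequencies too; in this class one molecule passes through the saddle point. Zero-point energy is what a molecule's vibrations keep at absolute zero; a barrier takes in its change from starting point to saddle point. -4.2 kcal/mol: that is the correction of this step, whose barrier is 73.7 kcal/mol in electronic energy and 69.5 kcal/mol with zero-point energy. In the 83 steps counted for this class the median correction is -4.1 kcal/mol, four in five from -5.1 kcal/mol to -3.6 kcal/mol; this step's correction lies inside that range. On a further step of the class take 4.1 kcal/mol off the electronic barrier and keep a margin of 1.0 kcal/mol: that held in at least four of five counted steps. 73.7 kcal/mol less 4.1 kcal/mol leaves 69.6 kcal/mol; computed: 69.5 kcal/mol; the gap, 0.1 kcal/mol, lies inside the margin.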